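Student: When people quote "the barrier" of a reaction step, which number do they mean, and can one saddle point really carry several?

Tutor: It can, and this step lets us go through them one at a time. Start with the drawing: `C=CC[N+:2](=[CH2:9])[O-:6].CC[C:4]#[C:8]C(C)=O>>C=CC[N:2]1[CH2:9][C:4](CC)=[C:8](C(C)=O)[O:6]1`. In the molecule on the left, N2 carries an allyl group, the oxygen O6 and the methylene end C9; the nitrogen bears a positive charge and O6 a negative one. In its partner, the triple bond C4-C8 has an ethyl group on C4 and an acetyl group on C8.

The step drawn here, read from left to right, is a 1,3-dipolar cycloaddition of a nitrone to an alkyne.

Two bonds form, C9-C4 and O6-C8. C9-N2 drops to a single bond, and C4-C8 drops to a double bond. The product keeps the ethyl group on C4 and the acetyl group on C8, and the allyl group stays on N2. At the transition state the reacting atoms form a ring of five atoms.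

So the open questions are these. How high does the saddle point stand above the two starting molecules? Does that height change when other methods are applied to the very same structures? What does a surrounding solvent do to it? And where does the path end?

A barrier is a difference between two energies, so each number needs its terms stated before it means anything. For this conversation, unless the sentence names something else, read every energy as electronic energy at ωB97M-V/def2-TZVP on geometries from B3LYP-D3(BJ)/def2-SVP in the gas phase and every barrier as measured from the separated molecules. Read that way, the calculation gives the step a barrier that comes to 9.5 kcal/mol above the separated molecules, in electronic energy at ωB97M-V/def2-TZVP//B3LYP-D3(BJ)/def2-SVP in the gas phase.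

Now hold the structures still and change only the method that assigns them an energy. Keeping the structures of the saddle point and of the minima on both sides as B3LYP-D3(BJ)/def2-SVP gave them, the barrier in electronic energy above the separated molecules in the gas phase is 3.7 kcal/mol at B3LYP-D3(BJ)/def2-SVP, 2.9 kcal/mol at B3LYP-D3(BJ)/6-31G(d), 6.3 kcal/mol at M06-2X/6-31G(d), 6.4 kcal/mol at ωB97X-D/def2-SVP and 9.5 kcal/mol at ωB97M-V/def2-TZVP. Those are five numbers for one saddle point.

Each of the others can also be set against the method that supplied the geometries. In electronic energy in the gas phase, the change from B3LYP-D3(BJ)/def2-SVP to B3LYP-D3(BJ)/6-31G(d)//B3LYP-D3(BJ)/def2-SVP moves the barrier, counted from the separated molecules, by 0.8 kcal/mol: the two values count as about the same. Moving on to the next method, in electronic energy in the gas phase, the change from B3LYP-D3(BJ)/def2-SVP to M06-2X/6-31G(d)//B3LYP-D3(BJ)/def2-SVP raises the barrier, counted from the separated molecules, by 2.6 kcal/mol. The third comparison has the same form: in electronic energy in the gas phase, the change from B3LYP-D3(BJ)/def2-SVP to ωB97X-D/def2-SVP//B3LYP-D3(BJ)/def2-SVP raises the barrier, counted from the separated molecules, by 2.7 kcal/mol.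

Last come the surroundings, with two continuum models for each of two solvents. At B3LYP-D3(BJ)/def2-SVP, in electronic energy, a conductor-like polarizable continuum model of acetonitrile in place of the gas phase raises the barrier, counted from the separated molecules, by 2.6 kcal/mol. With the other model of that solvent, at B3LYP-D3(BJ)/def2-SVP, in electronic energy, the SMD (solvation model based on density) continuum model of acetonitrile in place of the gas phase raises the barrier, counted from the separated molecules, by 2.5 kcal/mol. Turning to the second solvent, at B3LYP-D3(BJ)/def2-SVP, in electronic energy, a conductor-like polarizable continuum model of toluene in place of the gas phase raises the barrier, counted from the separated molecules, by 1.5 kcal/mol. Its other model completes the set: at B3LYP-D3(BJ)/def2-SVP, in electronic energy, the SMD (solvation model based on density) continuum model of toluene in place of the gas phase raises the barrier, counted from the separated molecules, by 1.9 kcal/mol.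

That leaves the far end of the path, the ring product.

The geometry method gives a reaction energy of -41.7 kcal/mol between the minima at the two ends of the path, in electronic energy at B3LYP-D3(BJ)/def2-SVP in the gas phase.

The step has a reaction energy of -44.9 kcal/mol between the minima at the two ends of the path, in electronic energy at ωB97M-V/def2-TZVP//B3LYP-D3(BJ)/def2-SVP in the gas phase.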